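Two bonds have to form in `CC(C)/[CH:7]=[S+:6]/[O-:8].C/[CH:5]=[CH:9]\CC#N>>CC(C)[C@@H:7]1[S:6][O:8][C@H:9](CC#N)[C@@H:5]1C`: C7-C5 and O8-C9. Nothing is drawn as breaking outright. C7 bears the isopropyl group and is bonded to S6, and S6 is bonded to O8. C5 bears the methyl group, and C9 bears the cyanomethyl group. What else does the drawing demand of you? C7-S6 drops to a single bond, and C5-C9 drops to a single bond. Follow the atoms round and a ring of five closes: C7, S6, O8, C9, C5.

As drawn, from left to right, this step is a 1,3-dipolar cycloaddition of a sulfine (a thiocarbonyl oxide) to an alkene. This sulfine has two forms, and this step starts from the one with the larger group on carbon across from the oxygen; its barrier and reaction energy count from that form alone.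

The saddle point on this path is the endo one, and its reacting atoms form a ring of five. What do you want to know about it? How high is the barrier of this step? And when one saddle point can be quoted as several numbers, all correct, which number are you talking about? Let us fix a starting point. The setting, unless another is named: electronic energy, ωB97M-V/def2-TZVP//B3LYP-D3(BJ)/def2-SVP, the gas phase, with a barrier measured from the separated molecules. From there, the calculation gives a barrier of 18.7 kcal/mol in electronic energy above the separated molecules at ωB97M-V/def2-TZVP//B3LYP-D3(BJ)/def2-SVP in the gas phase.

That figure is bare electronic energy. What happens as you walk from it through the other kinds of energy, one at a time? Take zero-point energy: now you have a barrier of 20.4 kcal/mol in electronic energy with zero-point energy above the separated molecules at ωB97M-V/def2-TZVP//B3LYP-D3(BJ)/def2-SVP in the gas phase. Enthalpy comes next, with a barrier of 19.6 kcal/mol in enthalpy above the separated molecules at ωB97M-V/def2-TZVP//B3LYP-D3(BJ)/def2-SVP in the gas phase. The enthalpy of activation is the difference in enthalpy between the saddle point and the separated molecules, the heat taken up at constant pressure in reaching the saddle point.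

What stands on the free-energy rung? In the harmonic treatment you find a barrier of 34.4 kcal/mol in free energy (harmonic, 1 atm) above the separated molecules at ωB97M-V/def2-TZVP//B3LYP-D3(BJ)/def2-SVP in the gas phase. Switch the low modes to Grimme's treatment and the calculation offers a barrier of 34.7 kcal/mol in free energy (low modes after Grimme, 1 atm) above the separated molecules at ωB97M-V/def2-TZVP//B3LYP-D3(BJ)/def2-SVP in the gas phase. One thing remains, the standard state. Move to the other standard state and the harmonic treatment shows a barrier of 32.5 kcal/mol in free energy (harmonic, 1 M) above the separated molecules at ωB97M-V/def2-TZVP//B3LYP-D3(BJ)/def2-SVP in the gas phase. With Grimme's low modes on that same standard state you read a barrier of 32.9 kcal/mol in free energy (low modes after Grimme, 1 M) above the separated molecules at ωB97M-V/def2-TZVP//B3LYP-D3(BJ)/def2-SVP in the gas phase. Which way does this change run at the level that made the geometries? Going from electronic energy to free energy (harmonic, 1 M) at B3LYP-D3(BJ)/def2-SVP in the gas phase raises the barrier, counted from the separated molecules, by 13.8 kcal/mol.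

Now go back to electronic energy and change the method: level after level on the same structures (the saddle point and the minima on both sides, from B3LYP-D3(BJ)/def2-SVP), the barrier in electronic energy above the separated molecules in the gas phase reads 7.3 kcal/mol at B3LYP-D3(BJ)/def2-SVP, 19.3 kcal/mol at B3LYP/6-31G(d), 21.6 kcal/mol at ωB97X-D/def2-TZVP and 18.7 kcal/mol at ωB97M-V/def2-TZVP. Measure two of these against the level that made the geometries. Going from B3LYP-D3(BJ)/def2-SVP to B3LYP/6-31G(d)//B3LYP-D3(BJ)/def2-SVP, in electronic energy in the gas phase, raises the barrier, counted from the separated molecules, by 12.0 kcal/mol. Beside it, going from B3LYP-D3(BJ)/def2-SVP to ωB97X-D/def2-TZVP//B3LYP-D3(BJ)/def2-SVP, in electronic energy in the gas phase, raises the barrier, counted from the separated molecules, by 14.3 kcal/mol.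

Where does the step lead? It ends in the ring `CC(C)[C@@H]1SO[C@H](CC#N)[C@@H]1C`. The path has a reaction energy of -29.3 kcal/mol in electronic energy between the minima at the two ends of the path at ωB97M-V/def2-TZVP//B3LYP-D3(BJ)/def2-SVP in the gas phase. The same path shows a reaction energy of -33.8 kcal/mol in electronic energy between the minima at the two ends of the path at B3LYP-D3(BJ)/def2-SVP in the gas phase.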